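In `Cl[c:1]1o[cH:4][cH:9][cH:5]1` the chlorine sits on C1, next to the ring oxygen, and C4 on the other side of that oxygen bears only a hydrogen. In `C=CC(=O)[CH:6]=[CH2:7]` the carbonyl group is attached to C6, while C7 is a methylene end; a further vinyl group on the carbonyl carbon takes no part.

Which bonds must change to reach `C=CC(=O)[C@H:6]1[C@:1]2(Cl)O[C@@H:4]([CH:9]=[CH:5]2)[CH2:7]1`? C1-C6 forms and C4-C7 forms. C1-C5 drops to a single bond, C9-C4 drops to a single bond, C6-C7 drops to a single bond, and C5-C9 rises to a double bond. The reacting atoms form a ring of six atoms at the transition state, which is endo, with the enone s-cis.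

How high is the saddle point, and what does that height depend on? One convention is needed at the start: energies are given in electronic energy at ωB97M-V/def2-TZVP//B3LYP-D3(BJ)/def2-SVP in the gas phase, unless something else is named, and a barrier is counted from the separated molecules. The climb then comes out as a barrier of 14.8 kcal/mol in electronic energy above the separated molecules at ωB97M-V/def2-TZVP//B3LYP-D3(BJ)/def2-SVP in the gas phase.

What does the vibrational ground state add? Zero-point energy is the vibrational energy that a molecule keeps even in its lowest quantum state. With it included, the calculation finds a barrier of 16.2 kcal/mol in electronic energy with zero-point energy above the separated molecules at ωB97M-V/def2-TZVP//B3LYP-D3(BJ)/def2-SVP in the gas phase.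

And with thermal terms? The enthalpy version is a barrier of 15.5 kcal/mol in enthalpy above the separated molecules at ωB97M-V/def2-TZVP//B3LYP-D3(BJ)/def2-SVP in the gas phase. Next comes a barrier of 28.9 kcal/mol in free energy (harmonic, 1 atm) above the separated molecules at ωB97M-V/def2-TZVP//B3LYP-D3(BJ)/def2-SVP in the gas phase.

How are the low modes handled? The other treatment yields a barrier of 29.5 kcal/mol in free energy (low modes after Grimme, 1 atm) above the separated molecules at ωB97M-V/def2-TZVP//B3LYP-D3(BJ)/def2-SVP in the gas phase.

What do other levels make of the same geometries? Here, keeping the structures of the saddle point and of the minima on both sides as B3LYP-D3(BJ)/def2-SVP gave them, the barrier in electronic energy above the separated molecules in the gas phase is 9.4 kcal/mol at B3LYP-D3(BJ)/def2-SVP, 18.9 kcal/mol at B3LYP/6-31G(d), 9.3 kcal/mol at B3LYP-D3(BJ)/6-31G(d), 14.4 kcal/mol at M06-2X/def2-TZVP and 14.8 kcal/mol at ωB97M-V/def2-TZVP. Against the geometry's own level, in electronic energy in the gas phase, the change from B3LYP-D3(BJ)/def2-SVP to B3LYP/6-31G(d)//B3LYP-D3(BJ)/def2-SVP raises the barrier, counted from the separated molecules, by 9.5 kcal/mol. Likewise, in electronic energy in the gas phase, the change from B3LYP-D3(BJ)/def2-SVP to B3LYP-D3(BJ)/6-31G(d)//B3LYP-D3(BJ)/def2-SVP moves the barrier, counted from the separated molecules, by 0.2 kcal/mol, which counts as about the same, and in electronic energy in the gas phase, the change from B3LYP-D3(BJ)/def2-SVP to M06-2X/def2-TZVP//B3LYP-D3(BJ)/def2-SVP raises the barrier, counted from the separated molecules, by 5.0 kcal/mol.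

Which standard state is meant? Back with the harmonic treatment, the other standard state has a barrier of 27.0 kcal/mol in free energy (harmonic, 1 M) above the separated molecules at ωB97M-V/def2-TZVP//B3LYP-D3(BJ)/def2-SVP in the gas phase.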